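Question: which bonds change in the step `O=c1o[cH:2][cH:3][c:6](-c2ccccc2)[cH:9]1.CS[C:5]#[CH:7]>>CS[C:5]1=[CH:7][C@H:2]2OC(=O)[C@@H:9]1[C:6](c1ccccc1)=[CH:3]2`, and where does its computed barrier stand within its class? As drawn, from left to right, this step is a Diels-Alder reaction of a 2-pyrone with an alkyne.

Two bonds have to be made, C9-C5 and C2-C7, and as drawn none has to be broken. The pyrone `O=c1[cH:9][c:6](-c2ccccc2)[cH:3][cH:2]o1` is a six-membered ring of five carbons and one oxygen, in which the ring oxygen is bonded to the carbonyl carbon. C2 carries one hydrogen and is bonded to the ring oxygen. C9 carries one hydrogen and is bonded to the carbonyl carbon. Between these two atoms lie C3, with one hydrogen, and C6, which bears a phenyl group. The alkyne `[CH:7]#[C:5]SC` has a methylthio group on C5, attached through sulfur, and one hydrogen on its terminal carbon, C7. C5-C7 goes from a triple to a double bond. In the pyrone ring, C3-C2 drops to a single bond, C9-C6 drops to a single bond, and C6-C3 rises to a double bond. In the product `CS[C:5]1=[CH:7][C@@H:2]2[CH:3]=[C:6](c3ccccc3)[C@H:9]1C(=O)O2`, C2 and C9 are bridgeheads of a bicyclic skeleton, linked by three two-atom bridges: C7 and C5, C3 and C6, and the ring oxygen and carbonyl carbon. Both bridgeheads are drawn as stereocentres.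

Every barrier is taken from the separated molecules; the geometries are those optimised in the gas phase, and a solvent model enters by single-point energies on them; every barrier here is an electronic energy at B3LYP-D3(BJ)/def2-SVP. From the gas phase to a conductor-like polarizable continuum model of acetonitrile this step's barrier goes from 16.5 kcal/mol to 17.1 kcal/mol; that makes a shift of +0.6 kcal/mol. Taking the 389 counted steps of the class together, this change of medium moves the barrier by +1.3 kcal/mol in the median; +0.4 kcal/mol to +2.2 kcal/mol covers eight of ten steps; this step is one of the counted; it lies within that span. With a further step of the class in view, the barrier in the gas phase plus 1.3 kcal/mol serves as the estimate of the one in the conductor-like model of acetonitrile; the margin that goes with the estimate is 0.9 kcal/mol, the farthest that the span runs from its median; the margin takes up the spread of the shift: how near a continuum model comes to a real solvent is another matter; the margin of this class is larger than half of its median shift (0.9 kcal/mol against 1.3 kcal/mol): in eight of ten counted steps the barrier shifts the same way, by +0.4 kcal/mol at one end and +2.2 kcal/mol at the other. Carried out on this step, the rule gives 16.5 kcal/mol plus 1.3 kcal/mol, that is 17.8 kcal/mol; the barrier computed in the conductor-like model of acetonitrile is 17.1 kcal/mol, and that leaves 0.7 kcal/mol, inside the margin; had nothing been added, only 0.6 kcal/mol would lie between the two: this step is served better without the rule.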